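`C=C[C:2]#[N+:7][O-:3].C1C[C:4](=[O:5])C1`

We start with the ring of five atoms in which the bonds change: C2, N7, O3, C4 and O5. Let us put the whole step on the board: `C=C[C:2]#[N+:7][O-:3].C1C[C:4](=[O:5])C1>>C=C[C:2]1=[N:7][O:3][C:4]2(CCC2)[O:5]1`. The step drawn here, read from left to right, is a 1,3-dipolar cycloaddition of a nitrile oxide to a carbonyl group.

Take the left-hand partner, `C=C[C:2]#[N+:7][O-:3]`, atom by atom. C2 carries a vinyl group and a triple bond to N7. N7 bears the positive formal charge, and O3, attached to N7, bears the negative one. The other partner, `[O:5]=[C:4]1CCC1`, is a ring of four carbons, and its carbonyl carbon C4 has a double bond to O5. On the right of the arrow stands `C=CC1=NOC2(CCC2)O1`.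

Reading across the arrow, we count two bonds that form, C2-O5 and O3-C4. The chain of C2, N7 and O3 supplies three ring atoms, and the carbonyl group supplies the other two. Each new bond joins one end of that chain to one atom of the carbonyl group: C2 takes O5, and O3 takes C4. N7 makes no new bond. C4 ends up in two rings, the new one and the ring of four carbons. C2-N7 is drawn triple on the left and double on the right. O5-C4 drops to a single bond. The formal charges on N7 and O3 are gone on the right, and the vinyl group stays outside the new ring.

Two things remain open on our board: the place of the transition state along the path, and its height. For all that comes now, energies are given in electronic energy at B3LYP-D3(BJ)/def2-SVP in the gas phase, unless something else is named, and a barrier is counted from the complex of the two partners. For the bonds, charges are IAO charges and bond orders are Wiberg bond orders in the IAO basis.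

Where does the transition state lie? The transition state comes at 40% of the stretch of the path in which the bonds change. And how far have the bond changes come at that point? Judged by how far the bond changes have come at the transition state, 31% on average (under 40% early, over 60% late), the transition state is early; the per cent of the stretch says where it lies on the way, which is another measure.

How high does the transition state stand? We find a barrier in electronic energy above the complex of the two partners at B3LYP-D3(BJ)/def2-SVP in the gas phase that comes to 19.2 kcal/mol. Beside it we set a barrier in electronic energy above the complex of the two partners at ωB97M-V/def2-TZVP//B3LYP-D3(BJ)/def2-SVP in the gas phase that comes to 19.5 kcal/mol.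

The path runs in one stage. We turn to the two bonds that form, C2-O5 and O3-C4. 52% into the stretch of the path in which the bonds change, the electronic energy at B3LYP-D3(BJ)/def2-SVP in the gas phase stands at 17.0 kcal/mol above the complex of the two partners; C2-O5 is 1.80 Å long (bond order 0.51), O3-C4 is 2.03 Å long (0.41). We stay with C2-O5 and O3-C4 as we walk on towards the right-hand side of the arrow. 98% into that stretch the energy stands at -19.4 kcal/mol; C2-O5 is 1.39 Å long (bond order 1.00), O3-C4 is 1.53 Å long (0.86).

At 98% of that stretch the path is not yet at its end: the energy there lies 3.7 kcal/mol above the minimum at the product end of the path. The step comes out with a -23.1 kcal/mol reaction energy in electronic energy between the minima at the two ends of the path at B3LYP-D3(BJ)/def2-SVP in the gas phase. On the same geometries the more reliable ωB97M-V/def2-TZVP gives this step a reaction energy of -32.0 kcal/mol.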